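The question is this: in the cycloaddition of `CS(=O)(=O)N=[N+]=[N-]` to `C#COC`, how high is the barrier of each orientation, and how do the two transition states differ?

The structures come first. In the azide `CS(=O)(=O)[N:3]=[N+:7]=[N-:6]` the methylsulfonyl group sits on N3, and the nitrogen chain runs on through N7 to the terminal N6, which carries no substituent. In the alkyne `CO[C:5]#[CH:9]` the triple bond joins C5 and C9; the methoxy group sits on C5 and a hydrogen on C9.

Each end of the azide can meet either end of the alkyne, and this gives the fork. On the path called substituted carbon at substituted nitrogen, drawn as `CS(=O)(=O)[N:3]=[N+:7]=[N-:6].CO[C:5]#[CH:9]>>CO[c:5]1[n:3](S(C)(=O)=O)[n:7][n:6][cH:9]1`, N3-C5 and N6-C9 form. On the path called substituted carbon at terminal nitrogen, drawn as `CS(=O)(=O)[N:3]=[N+:7]=[N-:6].CO[C:5]#[CH:9]>>CO[c:5]1[n:6][n:7][n:3](S(C)(=O)=O)[cH:9]1`, N3-C9 and N6-C5 form. Each product holds a five-membered ring. In `CO[c:5]1[cH:9][n:6][n:7][n:3]1S(C)(=O)=O` the carbon with the methoxy group is bonded directly to the nitrogen with the sulfonyl group. In `CO[c:5]1[cH:9][n:3](S(C)(=O)=O)[n:7][n:6]1` C9 stands between those two atoms.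

The forecaster reasoned that the methoxy group would push electron density through the triple bond onto C9. It reasoned that C5 would then be the electrophilic end. The forecaster thought that the sulfonyl group would make N6 the natural site of nucleophilic attack. It expected N3 to close onto the electrophilic carbon. The forecaster expected that the substituted carbon at substituted nitrogen path would have the lower barrier, and that the rival path would set like ends against each other. The forecaster judged that the nearness of the methoxy and sulfonyl groups on the favoured path would trim the gap slightly.

What follows is electronic energy at ωB97M-V/def2-TZVP on geometries from B3LYP-D3(BJ)/def2-SVP in the gas phase, with each barrier counted from the separated molecules, wherever nothing else is named. Concerning the two orientations, the blind forecast that the substituted carbon at substituted nitrogen path would have the lower barrier holds: the barrier in electronic energy above the separated molecules at ωB97M-V/def2-TZVP//B3LYP-D3(BJ)/def2-SVP in the gas phase on the substituted carbon at terminal nitrogen path, 22.6 kcal/mol, is higher than that on the substituted carbon at substituted nitrogen path, 14.9 kcal/mol. The blind forecast of 3.0 kcal/mol for the gap by which the substituted carbon at substituted nitrogen path would lie below the other, both barriers taken in electronic energy above the separated molecules at ωB97M-V/def2-TZVP//B3LYP-D3(BJ)/def2-SVP in the gas phase, came out 4.7 kcal/mol too small.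

Next come the two saddle points, each with its pair of forming bonds. The bond orders are of Wiberg's kind, in the IAO basis, at B3LYP-D3(BJ)/def2-SVP. The optimised structure of the saddle point shows 2.55 Å for N3-C5 and 2.01 Å for N6-C9 at the transition state of the substituted carbon at substituted nitrogen path. How far have these two bonds come? N3-C5 has made 11% of its change in bond order, and N6-C9 has made 29% of its change in bond order. Comparing the pair on this path, at the transition state of the substituted carbon at substituted nitrogen path, N6-C9 is further along than N3-C5.

The rival saddle point has 2.18 Å for N3-C9 and 2.29 Å for N6-C5 at the transition state of the substituted carbon at terminal nitrogen path. Here the same question applies to a different pair of bonds. N3-C9 has made 22% of its change in bond order, while N6-C5 has made 20% of its change in bond order. Read as a pair, at the transition state of the substituted carbon at terminal nitrogen path, N3-C9 and N6-C5 are about equally far along.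

Where do the two saddle points stand between reactants and products? The transition state is early in both paths.

The two barriers can now be set against each other directly: the barrier in electronic energy above the separated molecules at ωB97M-V/def2-TZVP//B3LYP-D3(BJ)/def2-SVP in the gas phase of the substituted carbon at substituted nitrogen path lies 7.7 kcal/mol below that of the substituted carbon at terminal nitrogen path. For the choice at the fork, the substituted carbon at substituted nitrogen path is favoured over the substituted carbon at terminal nitrogen path, of the paths computed.

Now the products, `COc1cnnn1S(C)(=O)=O` and `COc1cn(S(C)(=O)=O)nn1`, each measured against the azide and the alkyne. In the calculation, the reaction energy in electronic energy between the separate, relaxed molecules of the two sides at ωB97M-V/def2-TZVP//B3LYP-D3(BJ)/def2-SVP in the gas phase on the substituted carbon at substituted nitrogen path, -70.0 kcal/mol, is higher than that on the substituted carbon at terminal nitrogen path, -73.9 kcal/mol.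

The same two saddle points also carry a second pair of barriers, from the functional that supplied the geometries: the barrier in electronic energy above the separated molecules at B3LYP-D3(BJ)/def2-SVP in the gas phase on the substituted carbon at terminal nitrogen path, 15.4 kcal/mol, is higher than that on the substituted carbon at substituted nitrogen path, 6.9 kcal/mol.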